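`C=C[C:1]#[N+:3][O-:4].COC[C:8]#[CH:9]`

Let us start at the board with the ring of five reacting atoms at the saddle point: C1, N3, O4, C8 and C9. They belong to this reaction: `C=C[C:1]#[N+:3][O-:4].COC[C:8]#[CH:9]>>C=C[c:1]1[n:3][o:4][c:8](COC)[cH:9]1`. As drawn, from left to right, this step is a 1,3-dipolar cycloaddition of a nitrile oxide to an alkyne.

We read the drawing slowly. In `C=C[C:1]#[N+:3][O-:4]`, C1 carries the vinyl group and is bonded to N3, and N3 is bonded to O4; N3 bears a formal positive charge and O4 a formal negative one. In `[CH:9]#[C:8]COC`, C8 carries the methoxymethyl group and is triply bonded to the terminal carbon C9. C1-C9 forms and O4-C8 forms, so two new bonds appear in the same step. The product `C=Cc1cc(COC)on1` has a ring of five atoms as drawn, with neither formal charge left, and both side groups are still in place.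

Two questions go on the board. How high is the saddle point above the two molecules? And how far does that number differ from level to level on the very same structures?

The saddle point and the minima on both sides are optimised at B3LYP-D3(BJ)/def2-SVP, and every other level here is a single point on those geometries. Here the level is B3LYP-D3(BJ)/def2-SVP in the gas phase, energies are told in electronic energy and a barrier is measured from the separated molecules, save where something else is named.

For the saddle point itself, the calculation gives a barrier that comes to 9.4 kcal/mol in electronic energy above the separated molecules at B3LYP-D3(BJ)/def2-SVP in the gas phase. The first single point on these structures yields a barrier that comes to 12.9 kcal/mol in electronic energy above the separated molecules at M06-2X/6-31G(d)//B3LYP-D3(BJ)/def2-SVP in the gas phase. Then comes a barrier that comes to 16.6 kcal/mol in electronic energy above the separated molecules at M06-2X/def2-TZVP//B3LYP-D3(BJ)/def2-SVP in the gas phase. We write beneath it a barrier that comes to 11.7 kcal/mol in electronic energy above the separated molecules at PBE0-D3(BJ)/def2-TZVP//B3LYP-D3(BJ)/def2-SVP in the gas phase. The last entry on our list is a barrier that comes to 13.8 kcal/mol in electronic energy above the separated molecules at ωB97M-V/def2-TZVP//B3LYP-D3(BJ)/def2-SVP in the gas phase.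

What about the two ends of the step, the starting molecules and the product? We begin this column with a -82.6 kcal/mol reaction energy in electronic energy between the separate, relaxed molecules of the two sides at B3LYP-D3(BJ)/def2-SVP in the gas phase. Next stands a -89.9 kcal/mol reaction energy in electronic energy between the separate, relaxed molecules of the two sides at M06-2X/6-31G(d)//B3LYP-D3(BJ)/def2-SVP in the gas phase. Under that we note a -81.4 kcal/mol reaction energy in electronic energy between the separate, relaxed molecules of the two sides at M06-2X/def2-TZVP//B3LYP-D3(BJ)/def2-SVP in the gas phase. The column continues with a -86.3 kcal/mol reaction energy in electronic energy between the separate, relaxed molecules of the two sides at PBE0-D3(BJ)/def2-TZVP//B3LYP-D3(BJ)/def2-SVP in the gas phase. It closes with a -86.2 kcal/mol reaction energy in electronic energy between the separate, relaxed molecules of the two sides at ωB97M-V/def2-TZVP//B3LYP-D3(BJ)/def2-SVP in the gas phase.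

Back to the saddle point: how far does each single point lie from the barrier we began with? On the top line of our new column, set against B3LYP-D3(BJ)/def2-SVP, M06-2X/6-31G(d)//B3LYP-D3(BJ)/def2-SVP raises the barrier, counted from the separated molecules, by 3.5 kcal/mol; both barriers are in electronic energy in the gas phase. On the next line, set against B3LYP-D3(BJ)/def2-SVP, M06-2X/def2-TZVP//B3LYP-D3(BJ)/def2-SVP raises the barrier, counted from the separated molecules, by 7.2 kcal/mol; both barriers are in electronic energy in the gas phase. On the line beneath it, set against B3LYP-D3(BJ)/def2-SVP, PBE0-D3(BJ)/def2-TZVP//B3LYP-D3(BJ)/def2-SVP raises the barrier, counted from the separated molecules, by 2.3 kcal/mol; both barriers are in electronic energy in the gas phase. On the bottom line, set against B3LYP-D3(BJ)/def2-SVP, ωB97M-V/def2-TZVP//B3LYP-D3(BJ)/def2-SVP raises the barrier, counted from the separated molecules, by 4.4 kcal/mol; both barriers are in electronic energy in the gas phase.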